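What bonds change in the step `Br[C:1]([CH:3]=[CH2:4])=[CH2:2].COC(=O)[CH:9]=[O:7]>>COC(=O)[C@H:9]1[CH2:2][C:1](Br)=[CH:3][CH2:4][O:7]1`, and how high is its barrier? At the saddle point the bonds change in a ring of six reacting atoms: C1, C2, C9, O7, C4 and C3. The step drawn here, read from left to right, is a hetero-Diels-Alder reaction of a diene with a heterodienophile. The diene `[CH2:4]=[CH:3][C:1](=[CH2:2])Br` is a chain of four carbons, C2, C1, C3 and C4, with double bonds drawn between C2 and C1 and between C3 and C4. C1 bears the bromine, C3 bears one hydrogen, and C2 and C4 are methylene ends. The heterodienophile `COC(=O)[CH:9]=[O:7]` is methyl glyoxylate: its aldehyde group holds the double bond between C9 and O7, and C9 bears one hydrogen and the methoxycarbonyl group. Two bonds form: C2-C9 forms from one methylene end to the aldehyde carbon, and C4-O7 forms from the other methylene end to the aldehyde oxygen. C9-O7, C2-C1 and C3-C4 each drop to a single bond, and C1-C3 rises to a double bond. The product `COC(=O)[C@H:9]1[CH2:2][C:1](Br)=[CH:3][CH2:4][O:7]1` has a new six-membered ring of five carbons and one oxygen. In this ring C2 and C4 are methylene groups, C1 bears the bromine on the ring's double bond, and C9, a stereocentre as drawn, bears hydrogen and the ester group beside the ring oxygen. Both barriers count from the separated molecules, at B3LYP-D3(BJ)/def2-SVP, with geometries and harmonic frequencies of that level, as ideal gases at 298.15 K and 1 atm each; in this class two molecules meet at the saddle point. A free energy of activation holds more than the electronic barrier: the changes in zero-point energy and thermal enthalpy, and the entropy change times minus the temperature. This step has an electronic barrier of 10.9 kcal/mol; in free energy it stands at 26.6 kcal/mol: a correction of +15.7 kcal/mol. +14.6 kcal/mol is the entropy term by itself: where two molecules moved and turned freely, one unit does so at the saddle point, and the rest has become vibration. 630 of this class's steps give a median correction of +15.1 kcal/mol; their middle four fifths span +14.2 kcal/mol to +15.9 kcal/mol; the step told here lies inside that range. An estimate for a further step of the class: its electronic barrier and 15.1 kcal/mol on top, give or take 0.9 kcal/mol; at least four counted steps in five bear that out. The rule's answer for this step is 26.0 kcal/mol, the calculated barrier 26.6 kcal/mol; they part by 0.6 kcal/mol: inside the margin.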